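In `C[N-:7][N+:6]#[C:8]C(F)(F)F.CC(=O)O[CH:4]=[CH2:3]>>CC(=O)O[C@@H:4]1[C:8](C(F)(F)F)=[N:6][N:7](C)[CH2:3]1` two bonds have to be made, C8-C4 and N7-C3, and C8-N6 drops to a double bond and C4-C3 drops to a single bond. As drawn, from left to right, this step is a 1,3-dipolar cycloaddition of a nitrile imine to an alkene. The nitrile imine `C[N-:7][N+:6]#[C:8]C(F)(F)F` carries a methyl group on N7, and N7 bears the formal negative charge. Its neighbour N6 bears the formal positive charge and is joined by a triple bond to C8. C8 carries a trifluoromethyl group and no hydrogen. N7 and C8 are the two ends of the reacting chain N7, N6, C8, and both take up a new bond. The alkene `CC(=O)O[CH:4]=[CH2:3]` has its carbon-carbon double bond between C4 and C3. C4 carries one hydrogen and the ester oxygen of an acetate group, and C3 is a methylene end with two hydrogens. The pairing as drawn joins the carbon end of the nitrile imine, C8, to the oxygen-bearing alkene carbon, C4, and the methyl-bearing nitrogen end, N7, to the methylene end, C3. At the saddle point the reacting atoms form a ring of five atoms. The product `CC(=O)O[C@H:4]1[CH2:3][N:7](C)[N:6]=[C:8]1C(F)(F)F` holds a new five-membered ring with the two nitrogens adjacent, and both formal charges are gone. In it C8 bears the trifluoromethyl group and a double bond to N6, N7 keeps its methyl group and has three single bonds, and C4 is a stereocentre with the ester oxygen and one hydrogen. Barriers from the separated molecules, in electronic energy, in the gas phase, on geometries optimised at B3LYP-D3(BJ)/def2-SVP. 2.8 kcal/mol at B3LYP-D3(BJ)/def2-SVP, 8.2 kcal/mol at ωB97M-V/def2-TZVP: this step's barrier moves by +5.4 kcal/mol between the two. Among the 173 steps of its class computed alike the median move is +3.7 kcal/mol; between +3.0 kcal/mol and +5.3 kcal/mol lie eight of ten: this step lies over the upper end of that span. The barrier at B3LYP-D3(BJ)/def2-SVP with the class's median added came within 1.6 kcal/mol of the barrier at ωB97M-V/def2-TZVP in eight of ten or more of these steps: allow for as much on a next step of the class. Tried on this step: 6.5 kcal/mol expected, 8.2 kcal/mol found at ωB97M-V/def2-TZVP: off by 1.7 kcal/mol, outside the allowance.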